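`COC(=O)O[C:4]1=[C:3](C)[CH2:8]S[CH2:1]1>>COC(=O)O[c:4]1[c:3](C)[cH:8]s[cH:1]1.[H][H]`

`COC(=O)C[C:4]1=[C:3](C)[CH2:8]S[CH2:1]1>>COC(=O)C[c:4]1[c:3](C)[cH:8]s[cH:1]1.[H][H]`

The two reactions drawn here belong to one class: read from left to right, each is a loss of dihydrogen from a five-membered ring (a 1,4-elimination across the ring).

One atom is changed between the two structures: the atom that ties the methyl ester unit to C4 is an oxygen in the methoxycarbonyloxy member and a methylene carbon in the (methoxycarbonyl)methyl member. Each reactant is a five-membered ring of four carbons and one sulfur. C1 and C8 are the two ring carbons bonded to the sulfur, and each carries two hydrogens. C3 and C4 are joined by the ring's double bond; C3 carries a methyl group, and C4 carries the varied group. In both reactions, C1-H1 and H8-C8 break and H8-H1 forms, with one hydrogen coming from C1 and one from C8. Inside the ring, C8-C3 and C4-C1 each rise to a double bond, and C3-C4 drops to a single bond. C4 is in neither of the bonds that break, nor in the one that forms. It is bonded directly to C1, one of the two carbons that give up a hydrogen, and it stands two ring bonds from C8, the other. The products are dihydrogen and a thiophene ring that keeps the methyl group on C3 and the varied group on C4.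

The numbers compared are electronic energies at B3LYP-D3(BJ)/def2-SVP; two barriers that lie 1.0 kcal/mol or less apart count as too close to call; a barrier means, for both members, the height above the reactant at its lowest located minimum; both media use one set of geometries, optimised in the gas phase.

The barriers in the gas phase are 61.9 kcal/mol for the methoxycarbonyloxy member and 61.0 kcal/mol for the (methoxycarbonyl)methyl member; at 0.9 kcal/mol apart the two are too close to call.

In a conductor-like polarizable continuum model of acetonitrile the barrier is 62.8 kcal/mol for the methoxycarbonyloxy member and 61.3 kcal/mol for the (methoxycarbonyl)methyl member; the gap is 1.5 kcal/mol, and the lower barrier is the (methoxycarbonyl)methyl member's.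

With the change of medium the methoxycarbonyloxy member's barrier moves by +0.9 kcal/mol and the (methoxycarbonyl)methyl member's by +0.3 kcal/mol; with its sign, as the (methoxycarbonyl)methyl member's barrier less the methoxycarbonyloxy member's, the gap reads -0.9 kcal/mol and then -1.5 kcal/mol: a move of 0.6 kcal/mol.

With 245 pairs of 213 reactions of this class counted, a gap moves by 0.1 kcal/mol in the median where a barrier moves by 0.5 kcal/mol (sizes alone), and by 0.2 kcal/mol or less in eight pairs of ten; 72 of the pairs have a gap that is called in the gas phase: in the conductor-like model of acetonitrile the order is kept in 64 of these, turned round in none and too close to call in 8; the count takes in this pair too.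

If a further pair of this class is in question, the estimate of the gap in the conductor-like model of acetonitrile is the gap in the gas phase, to within 0.2 kcal/mol in eight cases of ten; a barrier by itself moves by 0.5 kcal/mol in the median, at least twice as far as a gap (0.1 kcal/mol); what is counted is what the change of medium does to a pair's gap, not the error of the continuum model.

This pair's gap moves by 0.6 kcal/mol, beyond the allowance of 0.2 kcal/mol; the order of the two is too close to call in the gas phase and called in the conductor-like model of acetonitrile, with the (methoxycarbonyl)methyl member the lower.

How often such an estimate holds was counted on some computed cases of the class; for further cases it may hold less often.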